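The bonds of this step change in a ring of four atoms at the saddle point, and a sceptic asks at once which four. The reaction as drawn is `O/[N:9]=[CH:6]\O.C[CH:5]=O>>C[C:5](=O)[N:9](O)[CH2:6]O`. The labels name them. C5 is the carbonyl carbon of acetaldehyde and H5 is the hydrogen it carries, while C6 and N9 are the two doubly bonded atoms of the partner, each bearing a hydroxyl group. Read off the drawings, C5-H5 breaks, C6-H5 forms, N9-C5 forms, and C6-N9 drops to a single bond.

What has to be known next is how high the barrier of this step is, and a barrier belongs to a level. The saddle point and the minima on both sides were optimised at B3LYP-D3(BJ)/def2-SVP, and every other level here is a single point on those structures. What does the geometry's own level give? What do the other levels give for this saddle point? How large is each shift? The level is B3LYP-D3(BJ)/def2-SVP in the gas phase and the energies are given in electronic energy, unless something else is named; a barrier is counted from the separated molecules.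

The geometry's own level carries a barrier of 55.4 kcal/mol in electronic energy above the separated molecules at B3LYP-D3(BJ)/def2-SVP in the gas phase. The single point that keeps the basis set of the geometry comes to a barrier of 59.6 kcal/mol in electronic energy above the separated molecules at B3LYP/def2-SVP//B3LYP-D3(BJ)/def2-SVP in the gas phase. With functional and basis set both changed, the calculation has a barrier of 59.0 kcal/mol in electronic energy above the separated molecules at M06-2X/def2-TZVP//B3LYP-D3(BJ)/def2-SVP in the gas phase. The remaining single point carries a barrier of 59.0 kcal/mol in electronic energy above the separated molecules at ωB97M-V/def2-TZVP//B3LYP-D3(BJ)/def2-SVP in the gas phase.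

Now each shift has to be stated against the geometry's own level, in that same order. Beginning with the dispersion term, at B3LYP-D3(BJ)/def2-SVP, in electronic energy, the D3(BJ) dispersion term lowers the barrier, counted from the separated molecules, by 4.3 kcal/mol. Next, in electronic energy in the gas phase, the change from B3LYP-D3(BJ)/def2-SVP to M06-2X/def2-TZVP//B3LYP-D3(BJ)/def2-SVP raises the barrier, counted from the separated molecules, by 3.6 kcal/mol. And for the remaining level, in electronic energy in the gas phase, the change from B3LYP-D3(BJ)/def2-SVP to ωB97M-V/def2-TZVP//B3LYP-D3(BJ)/def2-SVP raises the barrier, counted from the separated molecules, by 3.6 kcal/mol.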